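What sits on the reacting atoms in `CCC(=O)[N-:5][N+:3](C)=[CH2:2].FC(F)(F)OC[C:9]#[CH:6]>>CCC(=O)[N:5]1[N:3](C)[CH2:2][CH:6]=[C:9]1COC(F)(F)F`? N5 carries a formal negative charge and the propanoyl group. N3 carries a formal positive charge and a methyl group, and it is double-bonded to C2, an unsubstituted methylene end. On the other molecule, C6 is the terminal alkyne carbon with its one hydrogen. C9 carries a methylene arm that ends in the trifluoromethoxy group. The step drawn here, read from left to right, is a 1,3-dipolar cycloaddition of an azomethine imine to an alkyne. C2-C6 and N5-C9 form. C2-N3 drops to a single bond, and C6-C9 is a double bond in the product. The product holds a five-membered ring.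

What should the structures alone say about the barrier? The forecaster reasoned that the acyl group on N5 should temper the nucleophilicity of that nitrogen. It thought the dipole would then be less reactive than an alkyl azomethine imine. And the energy of the whole step? The forecaster reasoned that new sigma bonds replacing pi bonds should make the step downhill. It expected the conjugation kept in the new ring to help. It also expected the partly spent amide stabilisation of the reactant to trim the gain.

Before any number, the terms of the count need stating: unless something else is named, barriers are counted from the separated molecules and given in electronic energy, in the gas phase, at ωB97M-V/def2-TZVP//B3LYP-D3(BJ)/def2-SVP. The calculation gives the step a 10.7 kcal/mol barrier above the separated molecules, in electronic energy at ωB97M-V/def2-TZVP//B3LYP-D3(BJ)/def2-SVP in the gas phase. The blind forecast of 16.0 kcal/mol for the barrier in electronic energy above the separated molecules at ωB97M-V/def2-TZVP//B3LYP-D3(BJ)/def2-SVP in the gas phase turned out 5.3 kcal/mol too high.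

Is that one figure the barrier? The same saddle point can be counted in other kinds of energy. Zero-point energy is the vibrational energy that a molecule keeps even at absolute zero. Once it is included, the step shows an 11.8 kcal/mol barrier above the separated molecules, in electronic energy with zero-point energy at ωB97M-V/def2-TZVP//B3LYP-D3(BJ)/def2-SVP in the gas phase. Enthalpy brings an 11.4 kcal/mol barrier above the separated molecules, in enthalpy at ωB97M-V/def2-TZVP//B3LYP-D3(BJ)/def2-SVP in the gas phase. What does free energy do? The harmonic treatment yields a 25.7 kcal/mol barrier above the separated molecules, in free energy (harmonic, 1 atm) at ωB97M-V/def2-TZVP//B3LYP-D3(BJ)/def2-SVP in the gas phase. Does the handling of the low modes matter? Their treatment gives a 26.2 kcal/mol barrier above the separated molecules, in free energy (low modes after Grimme, 1 atm) at ωB97M-V/def2-TZVP//B3LYP-D3(BJ)/def2-SVP in the gas phase. The standard state remains to be asked about. The harmonic count then comes to a 23.8 kcal/mol barrier above the separated molecules, in free energy (harmonic, 1 M) at ωB97M-V/def2-TZVP//B3LYP-D3(BJ)/def2-SVP in the gas phase. The low-mode count comes to a 24.3 kcal/mol barrier above the separated molecules, in free energy (low modes after Grimme, 1 M) at ωB97M-V/def2-TZVP//B3LYP-D3(BJ)/def2-SVP in the gas phase.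

How much hangs on the level, with the geometries left alone? The barrier in electronic energy above the separated molecules in the gas phase, always with the saddle point and the minima on both sides as optimised at B3LYP-D3(BJ)/def2-SVP, comes to 4.2 kcal/mol at B3LYP-D3(BJ)/def2-SVP, 9.7 kcal/mol at M06-2X/6-311+G(d,p), 11.9 kcal/mol at M06-2X/def2-TZVP and 10.7 kcal/mol at ωB97M-V/def2-TZVP. Each shift can be stated on its own. Set against B3LYP-D3(BJ)/def2-SVP, M06-2X/6-311+G(d,p)//B3LYP-D3(BJ)/def2-SVP raises the barrier, counted from the separated molecules, by 5.5 kcal/mol; both barriers are in electronic energy in the gas phase. Set against B3LYP-D3(BJ)/def2-SVP, M06-2X/def2-TZVP//B3LYP-D3(BJ)/def2-SVP raises the barrier, counted from the separated molecules, by 7.7 kcal/mol; both barriers are in electronic energy in the gas phase.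

What of a surrounding medium? The barrier, counted from the separated molecules, rises by 2.9 kcal/mol on the way from the gas phase into a conductor-like polarizable continuum model of acetonitrile, at B3LYP-D3(BJ)/def2-SVP, in electronic energy. The barrier, counted from the separated molecules, rises by 2.5 kcal/mol on the way from the gas phase into the SMD (solvation model based on density) continuum model of acetonitrile, at B3LYP-D3(BJ)/def2-SVP, in electronic energy. The barrier, counted from the separated molecules, rises by 1.7 kcal/mol on the way from the gas phase into a conductor-like polarizable continuum model of toluene, at B3LYP-D3(BJ)/def2-SVP, in electronic energy. The barrier, counted from the separated molecules, rises by 1.3 kcal/mol on the way from the gas phase into the SMD (solvation model based on density) continuum model of toluene, at B3LYP-D3(BJ)/def2-SVP, in electronic energy.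

Where does the step lead? The path ends with a reaction energy that comes to -59.1 kcal/mol between the minima at the two ends of the path, in electronic energy at ωB97M-V/def2-TZVP//B3LYP-D3(BJ)/def2-SVP in the gas phase. The calculation also has a reaction energy that comes to -58.3 kcal/mol between the minima at the two ends of the path, in electronic energy at B3LYP-D3(BJ)/def2-SVP in the gas phase. The full step shows a reaction energy that comes to -67.7 kcal/mol between the separate, relaxed molecules of the two sides, in electronic energy at ωB97M-V/def2-TZVP//B3LYP-D3(BJ)/def2-SVP in the gas phase. The blind forecast of -50.0 kcal/mol for the reaction energy in electronic energy between the separate, relaxed molecules of the two sides at ωB97M-V/def2-TZVP//B3LYP-D3(BJ)/def2-SVP in the gas phase turned out 17.7 kcal/mol too high.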